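`[H]/[N:4]=[CH:3]\[CH3:2].N[NH:1]N`

Six atoms make up the ring in which the bonds change: N1, C2, C3, N4 and the two hydrogens H2 and H1. The two molecules that bring them are `[H]/[N:4]=[CH:3]\[CH3:2]` and `N[NH:1]N`, and what leaves is `N[N:1](N)[CH2:2][CH2:3][NH2:4]`.

Reading the drawn structures gives the list of changes. H2 sits on C2 in the reactant and on C3 in the product, so C2-H2 breaks and C3-H2 forms. H1 sits on N1 in the reactant and on N4 in the product, so N1-H1 breaks and N4-H1 forms. The carbon that gives up H2 takes the central nitrogen of the other molecule, so C2-N1 forms. The double bond C3-N4 drops to a single bond. That makes three bonds that form and two that break, and two hydrogens that move within one ring.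

Three things are open. Where do the atoms stand, and how high is the energy, near the start of the stretch in which the bonds change? Where on that stretch does the transition state lie, and how high is it? Do the two hydrogens move at once, or does one of them go while the other waits?

Two conventions are needed for what comes next. Throughout, bond orders are Wiberg bond orders in the IAO basis. Also, energies are given in electronic energy at B3LYP-D3(BJ)/def2-SVP in the gas phase, unless something else is named, and a barrier is counted from the complex of the two partners.

The place to look near the reactant end is the pair of bonds to H2 and the pair of bonds to H1, with the gap between C2 and N1 beside them. In the calculation, 5% into the stretch of the path in which the bonds change, the electronic energy at B3LYP-D3(BJ)/def2-SVP in the gas phase stands at 47.3 kcal/mol above the complex of the two partners; C3-H2 is 1.66 Å long (bond order 0.08), C2-N1 is 2.24 Å long (0.06), N4-H1 is 2.08 Å long (0.02), C2-H2 is 1.21 Å long (0.80), N1-H1 is 1.02 Å long (0.87).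

Where does the top of the path lie? On the computed path, the transition state comes at 37% of the stretch of the path in which the bonds change. By a second measure, judged by how far the bond changes have come, the transition state is early.

How high is that top? The optimised saddle point stands for a barrier in electronic energy above the complex of the two partners at B3LYP-D3(BJ)/def2-SVP in the gas phase that comes to 82.7 kcal/mol. Single-point energies on the same geometries yield a barrier in electronic energy above the complex of the two partners at ωB97M-V/def2-TZVP//B3LYP-D3(BJ)/def2-SVP in the gas phase that comes to 86.5 kcal/mol.

Now the question of the two hydrogens. The bond that H2 leaves and the bond that H1 leaves are the ones to set side by side. For these two, along the path C2-H2 changes before N1-H1. The same question can be put for the bonds the hydrogens make, and here along the path C3-H2 changes before N4-H1. The crossing points give the positions: C2-H2 is half changed at 25% of the stretch of the path in which the bonds change, while N1-H1 is half changed at 73% of that stretch.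

How does the new bond between carbon and nitrogen stand against the shift of H2? For this pair, along the path C2-H2 changes before C2-N1.

Is there any stop on the way between these events? According to the calculation, the path has a single stage.

What remains is the product end, where the thing to look at is where H1 has arrived and what separates C2 from N1. There, 99% into the stretch of the path in which the bonds change, the electronic energy at B3LYP-D3(BJ)/def2-SVP in the gas phase stands at 13.0 kcal/mol above the complex of the two partners; C3-H2 is 1.10 Å long (bond order 0.94), C2-N1 is 1.70 Å long (0.90), N4-H1 is 1.03 Å long (0.84), C2-H2 is 2.16 Å long (0.00), N1-H1 is 1.87 Å long (0.08).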